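Student: In `C=[c:8]1[c:1](=O)/[c:6]1=[CH:4]/N>>C=[C:8]1[CH:4](N)[C:6]1=[C:1]=O`, which bonds change, how far has each come at the saddle point, and how high is the barrier?

Tutor: Let us read the drawing before any number. The reactant `C=[c:8]1[c:1](=O)/[c:6]1=[CH:4]/N` has a three-membered ring made of C8, C1 and C6. C8 carries an exocyclic methylene group. C1 carries the carbonyl oxygen. C6 carries the exocyclic carbon C4, and C4 holds one hydrogen and the amino group. The product `C=[C:8]1[C:6](=[C:1]=O)[CH:4]1N` also has a three-membered ring, but now it is made of C8, C4 and C6, and C1 stands outside it as a ketene carbon on C6.

Setting the two drawings side by side gives the list of changes. C8-C4 forms. C1-C8 breaks. C6-C4 drops to a single bond. C1-C6 rises to a double bond. The four reacting atoms C8, C1, C6 and C4 make a ring of four atoms at the transition state.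

What would one guess from the structures alone? A forecaster reasoned that the amino group feeds electron density into C4. It reasoned that the carbonyl oxygen would take up the electrons of the breaking bond as the ketene appears. The forecaster therefore expected the breaking bond to be further along than the forming one, with the new ring bond still long. It also argued that both partial bonds hang on the same carbon, so that neither could be very short. For the height, the forecaster thought that opening the small carbonyl ring and the donor nitrogen should keep the barrier from being high.

Now the saddle point itself. The calculation gives 1.67 Å for C8-C4 and 1.52 Å for C1-C8 at the transition state. For the forming bond, the forecast of 2.15 Å for C8-C4 came out 0.48 Å too long. For the breaking bond, the forecast of 2.05 Å for C1-C8 came out 0.53 Å too long.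

Lengths alone do not tell how much of each change is done, so we turn to bond orders. A word on definitions: charges are IAO charges and bond orders are Wiberg bond orders in the IAO basis, at B3LYP-D3(BJ)/def2-SVP on the data set's geometries. The calculation gives a C8-C4 bond order of 0.65 at the transition state and a C1-C8 bond order of 0.80. On how far each has come: C8-C4 has made 63% of its change in bond order, and C1-C8 has made 20% of its change in bond order. On which bond is further along: the blind forecast that C1-C8 would be further along than C8-C4 at the transition state does not hold: C8-C4 is further along than C1-C8 at the transition state. The two bonds that change only in order show a C6-C4 bond order of 1.13 at the transition state and a C1-C6 bond order of 1.26. On the mean of the two main changes: on average the two forming and breaking bonds stand at 42% of their change in bond order, and this is a central transition state.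

Is there a build-up of charge on the carbon that changes partners? The calculation finds C8 with a charge of 0.02 e at the transition state, beside C1 with a charge of 0.36 e.

Only now the energies, and a convention comes with them: what follows is electronic energy at B3LYP-D3/TZVP in the gas phase wherever nothing else is named, with each barrier counted from the reactant as the data set optimised it on its own. The energies are the RGD1 data set's own, at B3LYP-D3/TZVP; the set assigned the saddle point to this reaction with a trained classifier and reports no path followed from it at a DFT level; bond orders and charges are ours, at B3LYP-D3(BJ)/def2-SVP on the data set's geometries. For the forward step the calculation gives a barrier of 44.1 kcal/mol in electronic energy at B3LYP-D3/TZVP in the gas phase (above the reactant as the data set optimised it on its own). Held against that number, the blind forecast of 27.0 kcal/mol for the barrier in electronic energy at B3LYP-D3/TZVP in the gas phase (above the reactant as the data set optimised it on its own) came out 17.1 kcal/mol too low. How do the two sides compare? The calculation gives a reaction energy of 1.0 kcal/mol in electronic energy at B3LYP-D3/TZVP in the gas phase (between the molecules of the two sides, each as the data set optimised it on its own). For the way back it gives a reverse barrier of 43.1 kcal/mol in electronic energy at B3LYP-D3/TZVP in the gas phase (above the product as the data set optimised it on its own).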